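`C/[N+:5]([O-:3])=[CH:7]/c1ccc(F)cc1.C[C:6]#[C:1]C=O`

Notes to self, reading the drawing. C7 carries one hydrogen and a fluorine-bearing aryl ring, and N5 carries a methyl group and O3. C1 bears the aldehyde group and C6 bears a methyl group. The whole step as drawn: `C/[N+:5]([O-:3])=[CH:7]/c1ccc(F)cc1.C[C:6]#[C:1]C=O>>C[N:5]1[O:3][C:6](C)=[C:1](C=O)[C@@H:7]1c1ccc(F)cc1`. As drawn, from left to right, this step is a 1,3-dipolar cycloaddition of a nitrone to an alkyne. C7-C1 forms and O3-C6 forms. C7-N5 drops to a single bond, and C1-C6 is drawn triple on the left and double on the right. The product has a five-membered ring made of N5, O3, C6, C1 and C7.

How high should this be? The forecaster reasoned that the aldehyde group would strongly lower the acceptor orbital of the alkyne and that the nitrone would be a reasonably good donor. It expected a cost as well, because the linear alkyne would have to bend on the way to the transition state and the methyl group on C6 would hinder the oxygen attack a little. For the energy of the whole step, the forecaster reasoned that two pi bonds would turn into two single bonds. It expected this gain to outweigh what the nitrone would give up and what the ring would cost.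

Now the numbers. Energies are given in electronic energy at ωB97M-V/def2-TZVP//B3LYP-D3(BJ)/def2-SVP in the gas phase and a barrier is counted from the separated molecules, unless something else is named. The calculation arrives at a barrier that comes to 9.6 kcal/mol above the separated molecules, in electronic energy at ωB97M-V/def2-TZVP//B3LYP-D3(BJ)/def2-SVP in the gas phase. On the height of the climb, the blind forecast of 14.0 kcal/mol for the barrier in electronic energy above the separated molecules at ωB97M-V/def2-TZVP//B3LYP-D3(BJ)/def2-SVP in the gas phase was 4.4 kcal/mol too high.

Next, the kinds of energy. Zero-point energy is the opening correction, and with it the saddle point stands at a barrier that comes to 10.6 kcal/mol above the separated molecules, in electronic energy with zero-point energy at ωB97M-V/def2-TZVP//B3LYP-D3(BJ)/def2-SVP in the gas phase. The enthalpy of activation is the enthalpy of the saddle point minus that of the starting molecules at a given temperature. For this kind of energy, the step has a barrier that comes to 10.1 kcal/mol above the separated molecules, in enthalpy at ωB97M-V/def2-TZVP//B3LYP-D3(BJ)/def2-SVP in the gas phase. Free energy comes next, with a barrier that comes to 24.3 kcal/mol above the separated molecules, in free energy (low modes after Grimme, 1 atm) at ωB97M-V/def2-TZVP//B3LYP-D3(BJ)/def2-SVP in the gas phase. Changing the standard state gives a barrier that comes to 22.4 kcal/mol above the separated molecules, in free energy (low modes after Grimme, 1 M) at ωB97M-V/def2-TZVP//B3LYP-D3(BJ)/def2-SVP in the gas phase.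

Then the functionals, on unchanged geometries: the barrier in electronic energy above the separated molecules in the gas phase, always with the saddle point and the minima on both sides as optimised at B3LYP-D3(BJ)/def2-SVP, comes to 6.3 kcal/mol at B3LYP-D3(BJ)/def2-SVP, 9.3 kcal/mol at M06-2X/6-311+G(d,p), 8.3 kcal/mol at PBE0-D3(BJ)/def2-TZVP, 12.7 kcal/mol at ωB97X-D/def2-TZVP and 9.6 kcal/mol at ωB97M-V/def2-TZVP.

Solvent goes last. In one medium, the barrier, counted from the separated molecules, rises by 2.5 kcal/mol on the way from the gas phase into the SMD (solvation model based on density) continuum model of toluene, at B3LYP-D3(BJ)/def2-SVP, in electronic energy. In the other medium, the barrier, counted from the separated molecules, rises by 3.3 kcal/mol on the way from the gas phase into the SMD (solvation model based on density) continuum model of acetonitrile, at B3LYP-D3(BJ)/def2-SVP, in electronic energy.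

Where does the step lead? The step ends with a reaction energy that comes to -46.4 kcal/mol between the minima at the two ends of the path, in electronic energy at ωB97M-V/def2-TZVP//B3LYP-D3(BJ)/def2-SVP in the gas phase. Beside this stands a reaction energy that comes to -55.9 kcal/mol between the separate, relaxed molecules of the two sides, in electronic energy at ωB97M-V/def2-TZVP//B3LYP-D3(BJ)/def2-SVP in the gas phase. The blind forecast of -41.0 kcal/mol for the reaction energy in electronic energy between the separate, relaxed molecules of the two sides at ωB97M-V/def2-TZVP//B3LYP-D3(BJ)/def2-SVP in the gas phase was 14.9 kcal/mol too high.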